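A: The first thought came with this drawing: `C[C:7](=O)[O:2]/[CH:3]=[CH:6]\[C:8](C1CC1)=[O:9]>>C[C:7](=O)[O:9]/[C:8](C1CC1)=[CH:6]\[CH:3]=[O:2]`. The forecaster reasoned that the carbonyl would make the acetyl carbon C7 electrophilic, so that O9 could begin to bond to it as the O2-C7 bond stretched.

B: Which atoms carry the two oxygens?

A: O2 sits on C3, and O9 sits on C8, which also bears the cyclopropyl ring. C3 and C6 are joined by the double bond, and C6 is joined to C8 by a single bond.

B: What is the step called?

A: As drawn, from left to right, this step is a 1,5-shift of an acyl group between the two oxygens of an enol ester of a 1,3-dicarbonyl compound.

B: How would the acetyl group reach from one oxygen to the other?

A: The forecaster thought that the cis alkene between C3 and C6 would keep O2 and O9 on the same side. The acetyl group could then bridge them, with C7 passing through a roughly tetrahedral arrangement and both oxygens partly attached.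

B: What would that say about the shape of the transition state?

A: The forecaster judged that the two sides would lie close in energy. It expected a ketone traded for an aldehyde to cost a little and a more substituted alkene to return a little. It concluded that the transition state should be central, with the two partial carbon-oxygen bonds near each other in length.

B: And the height of the climb?

A: The forecaster reasoned that the chain would have to bend into a ring and that the acetyl carbon would have to pyramidalize. It expected both demands to weigh on the barrier, with nothing in the surroundings to assist. It also expected each partial bond to be clearly stretched at the transition state.

B: Then to the calculation. What kind of point is the saddle?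

A: The optimised structure has a single imaginary frequency of 388i cm-1.

B: Begin with O2-C7, the bond that is lost.

A: The path shows an O2-C7 distance of 1.40 Å at the reactant end of the path, beside an O2-C7 distance of 1.77 Å at the transition state. The forecast of 1.95 Å for O2-C7 was 0.18 Å too long.

B: Now O9-C7, the new bond.

A: The computed path has an O9-C7 distance of 1.39 Å at the product end of the path, next to an O9-C7 distance of 1.75 Å at the transition state. The forecast of 2.00 Å for O9-C7 was 0.25 Å too long.

B: And the two side by side?

A: O9-C7 at the transition state, 1.75 Å, and O2-C7, 1.77 Å, are about the same.

B: How do they share the motion in the imaginary mode?

A: O9-C7 makes up 46% of the stretching of the two forming and breaking bonds in the imaginary mode, and O2-C7 makes up 54% of the stretching of the two forming and breaking bonds in the imaginary mode. For what comes next, by bond order is meant the Wiberg bond order in the IAO basis, by charge the IAO charge, at B3LYP-D3(BJ)/def2-SVP.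

B: How far have the two bonds come, then?

A: The transition state carries an O9-C7 bond order of 0.46 at the transition state and an O2-C7 bond order of 0.45. O9-C7 has covered 47% of the way to its product bond order, and O2-C7 has covered 53% of the way to its product bond order.

B: And the chain between the oxygens?

A: The transition state has a C8-C6 bond order of 1.32 and a C6-C3 bond order of 1.40. Beside them stand a C3-O2 bond order of 1.44 and an O9-C8 bond order of 1.38.

B: What do the charges on the three atoms around the acetyl transfer look like?

A: C7 carries 0.55 e on C7 at the reactant end of the path and 0.55 e on C7 at the transition state. O2 carries -0.32 e on O2 at the reactant end of the path and -0.38 e on O2 at the transition state. O9 carries -0.46 e on O9 at the reactant end of the path and -0.41 e on O9 at the transition state.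

B: Where does the transition state stand on the path overall?

A: On average the two forming and breaking bonds stand at 50% of their change in bond order. As for its place on the path, the blind forecast that the transition state would be central holds: this is a central transition state. Along the path the bonds change in one stage.

B: That leaves the energies.

A: Unless something else is named, an energy here is an electronic energy at ωB97M-V/def2-TZVP on geometries from B3LYP-D3(BJ)/def2-SVP in the gas phase, and a barrier is counted from the reactant at its lowest located minimum. Between the two sides the calculation gives a 3.0 kcal/mol reaction energy in electronic energy between the separate, relaxed molecules of the two sides at ωB97M-V/def2-TZVP//B3LYP-D3(BJ)/def2-SVP in the gas phase.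

B: And the barrier?

A: The climb comes out as a barrier of 16.2 kcal/mol in electronic energy above the reactant at its lowest located minimum at ωB97M-V/def2-TZVP//B3LYP-D3(BJ)/def2-SVP in the gas phase. The blind forecast of 30.0 kcal/mol for the barrier in electronic energy above the reactant at its lowest located minimum at ωB97M-V/def2-TZVP//B3LYP-D3(BJ)/def2-SVP in the gas phase was 13.8 kcal/mol too high.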